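In the reaction `C[B:2](C)[CH2:9][C:5](C1CCCC1)=[O:4]>>C[B:2](C)[O:4][C:5](C1CCCC1)=[CH2:9]`, B2-O4 forms and B2-C9 breaks. As drawn, from left to right, this step is a 1,3-shift of boron from carbon to oxygen in an alpha-boryl ketone. The drawn equation holds one neutral molecule on each side, with no second reagent, no catalyst and no formal charge on any atom. In the reactant, the boron atom B2 carries two methyl groups and the methylene carbon C9. C9 bears two hydrogens and is bonded to the carbonyl carbon C5. C5 holds a double bond to the oxygen O4 and a single bond to a carbon of a cyclopentyl group. That group is a saturated ring of five carbons, attached through one ring carbon. B2 and O4 share no bond in the reactant: the connection between them runs through the chain from B2 to C9 to C5 to O4. Two further bonds change in the same step. C9-C5 rises to a double bond. C5-O4 drops to a single bond. The product is an isomer of the reactant, and what is new in it is the B2-O4 single bond and the C9-C5 double bond. O4 now bears boron and C5, B2 bears O4 and its two methyl groups, and C9 is a methylene end with its two hydrogens. The methyl groups on B2 and the ring on C5 take part in none of the bond changes. Geometries from B3LYP-D3(BJ)/def2-SVP; on them electronic energies in the gas phase, barriers from the reactant at its lowest located minimum. This step's barrier is 11.8 kcal/mol at B3LYP-D3(BJ)/def2-SVP and 10.1 kcal/mol at ωB97M-V/def2-TZVP: it moves by -1.7 kcal/mol. The 41 steps of its class computed alike show -1.8 kcal/mol in the median for that change, eight of ten between -2.7 kcal/mol and -0.8 kcal/mol: this step lies inside that span. A next step of this class computed alike: its barrier at B3LYP-D3(BJ)/def2-SVP plus the class's median, give or take 1.0 kcal/mol, is what to expect at ωB97M-V/def2-TZVP: it held in eight of ten or more of these steps. For this step the sum is 10.0 kcal/mol and the barrier at ωB97M-V/def2-TZVP 10.1 kcal/mol: 0.1 kcal/mol apart, within the allowance; taken as it is, the barrier at B3LYP-D3(BJ)/def2-SVP misses that at ωB97M-V/def2-TZVP by 1.7 kcal/mol; this step is itself among the 41 steps counted.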